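The forecaster could see the structures, the bonds that change, the level and the medium; it could see no number of the calculation. The reaction as drawn is `C/[CH:7]=[CH:3]/[N:8]=[C:6]=N.C[CH2:9]C>>[H]/N=[CH:6]\[N:8]=[CH:3]/[CH:7](C)[CH:9](C)C`. Partner A is `C[CH2:9]C`, which bears H9 and C9, and partner B is `C/[CH:7]=[CH:3]/[N:8]=[C:6]=N`, which bears C3, C6, C7 and N8. In partner B, C7 carries a methyl group and a double bond to C3, and C3 is bonded to N8 of the carbodiimide unit, with C6 at the middle of that unit. In partner A, C9 is the middle carbon and carries two methyl groups and H9. Two bonds form, C7-C9 and C6-H9, and one breaks, C9-H9. C3-N8 rises to a double bond, while C7-C3 and C6-N8 drop to single bonds. The reacting atoms H9, C9, C7, C3, N8 and C6 form a ring of six atoms at the transition state.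

The forecaster judged that propane was a simple alkane whose secondary carbon-hydrogen bond was strong and unactivated. It reasoned that breaking this bond should be costly even with carbon-carbon bond formation in the same event. It expected the two methyl groups on C9 to help a little. It thought C6 a reasonably good acceptor of a hydride-like hydrogen. It expected a barrier typical of uncatalysed alkane activation by a pi system. The forecaster reasoned that a strong bond broken in a step of no great exothermicity should give a central transition state. The forecaster pictured C9-H9 as noticeably stretched and H9 as roughly midway between C9 and C6. It expected C7-C9 to be closer than a van der Waals contact yet still short of a full single bond.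

How high is the climb? For the energies, barriers are counted from the complex of the two partners; unless something else is named they are given in electronic energy, in the gas phase, at B3LYP-D3(BJ)/def2-SVP. The optimised transition state has a single imaginary frequency of 587i cm-1. One evaluation yields a 65.2 kcal/mol barrier in electronic energy above the complex of the two partners at M06-2X/def2-TZVP//B3LYP-D3(BJ)/def2-SVP in the gas phase. A second yields a 64.9 kcal/mol barrier in electronic energy above the complex of the two partners at ωB97M-V/def2-TZVP//B3LYP-D3(BJ)/def2-SVP in the gas phase. The third comes to a 58.6 kcal/mol barrier in electronic energy above the complex of the two partners at B3LYP-D3(BJ)/def2-SVP in the gas phase, and the blind forecast of 48.0 kcal/mol for the barrier in electronic energy above the complex of the two partners at B3LYP-D3(BJ)/def2-SVP in the gas phase was 10.6 kcal/mol too low. Reaching this geometry deforms both partners, and the electronic distortion energy of partner B at B3LYP-D3(BJ)/def2-SVP in the gas phase, 48.6 kcal/mol, is smaller than that of partner A, 56.7 kcal/mol. Against this stands an electronic interaction energy of -49.7 kcal/mol between the two distorted partners at the transition state at B3LYP-D3(BJ)/def2-SVP in the gas phase. Between the frontier orbitals of the partners, the gap from the HOMO of partner B to the LUMO of partner A at B3LYP-D3(BJ)/def2-SVP, 7.8 eV, is smaller than the gap from the HOMO of partner A to the LUMO of partner B at B3LYP-D3(BJ)/def2-SVP, 8.2 eV. For the step as a whole, the calculation has a -8.8 kcal/mol reaction energy in electronic energy between the minima at the two ends of the path at B3LYP-D3(BJ)/def2-SVP in the gas phase.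

The geometry comes next. The new carbon-carbon contact has a C7-C9 distance of 2.52 Å at the transition state, and the forecast of 2.15 Å for C7-C9 was 0.37 Å too short. The finished bond has a C7-C9 distance of 1.56 Å at the product end of the path. Around H9, the path shows a C9-H9 distance of 1.10 Å at the reactant end of the path and then a C9-H9 distance of 1.60 Å at the transition state. The forecast of 1.40 Å for C9-H9 was 0.20 Å too short. On the side of C6, the optimised structure has a C6-H9 distance of 1.19 Å and then a C6-H9 distance of 1.10 Å at the product end of the path. C9-H9 at the transition state, 1.60 Å, is longer than C6-H9, 1.19 Å. H9 thus lies further towards C6 than the roughly midway position that the forecaster pictured.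

From here on, charges are IAO charges and bond orders are Wiberg bond orders in the IAO basis. The saddle point carries a C7-C9 bond order of 0.34 at the transition state, a C6-H9 bond order of 0.67 and a C9-H9 bond order of 0.25. Within partner B it has a C6-N8 bond order of 1.32, a C3-N8 bond order of 1.45 and a C7-C3 bond order of 1.45. C6 carries 0.34 e on C6 at the reactant end of the path, then 0.17 e on C6 at the transition state. C9 carries -0.21 e on C9 at the reactant end of the path, then -0.06 e on C9 at the transition state. C7-C9 has covered 35% of the way to its product bond order, while C6-H9 has covered 74% of the way to its product bond order. C9-H9 has covered 74% of the way to its product bond order. On average the three forming and breaking bonds stand at 61% of their change in bond order. In the motion across the saddle, C9-H9 makes up 64% of the stretching of the three forming and breaking bonds in the imaginary mode. As to the look of the saddle point, the blind forecast that the transition state would be central does not hold: the transition state is late.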